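Question: what is the barrier of the step `C[C:8](/[CH:1]=[CH:11]\[CH:10]=[C:9](\C(F)(F)F)[CH:2]=[CH2:4])=[CH2:7]>>C/[C:8]1=[CH:1]/[CH:11]=[CH:10]\[C:9](C(F)(F)F)=[CH:2]/[CH2:4][CH2:7]1`, and how does its value depend on the kind of energy quoted?

The two ends of the chain are methylene groups, C4 and C7. C7 is bonded to C8, which also carries a methyl group. C4 is bonded to C2, and the next carbon along the chain, C9, carries the trifluoromethyl group. Between C8 and C9 lie C1, C11 and C10, each bearing one hydrogen. Comparing the two sides of the arrow, the bond C4-C7 forms between the methylene ends. As drawn, C2-C9, C10-C11 and C1-C8 each rise to a double bond, and C4-C2, C9-C10, C11-C1 and C8-C7 each drop to a single bond. The product as drawn holds a ring of eight carbon atoms, with the methyl and trifluoromethyl groups on it.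

The step drawn here, read from left to right, is an 8 pi electrocyclic ring closure of an octatetraene.

The barrier is counted from the lowest conformer of the tetraene; the reactant end of the computed path is a coiled form of the chain that lies above that conformer, so a height counted from that end is smaller and is not the barrier of the reaction.

Two questions are open. How high does the saddle point stand? How far does that height move from one kind of energy to the next?

A height needs a convention: unless something else is named, barriers are counted from the reactant at its lowest located minimum and given in electronic energy, in the gas phase, at ωB97M-V/def2-TZVP//B3LYP-D3(BJ)/def2-SVP. On that footing the calculation gives the ring closure a 13.5 kcal/mol barrier above the reactant at its lowest located minimum, in electronic energy at ωB97M-V/def2-TZVP//B3LYP-D3(BJ)/def2-SVP in the gas phase. The first correction brings a 13.4 kcal/mol barrier above the reactant at its lowest located minimum, in electronic energy with zero-point energy at ωB97M-V/def2-TZVP//B3LYP-D3(BJ)/def2-SVP in the gas phase. Next in line for the same saddle point comes a 12.8 kcal/mol barrier above the reactant at its lowest located minimum, in enthalpy at ωB97M-V/def2-TZVP//B3LYP-D3(BJ)/def2-SVP in the gas phase.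

The next quantity is the one that enters the rate of a step: the difference between the saddle point and the starting minimum in the thermodynamic potential of a process at constant temperature and pressure.

For this ring closure the computed value is a 14.3 kcal/mol barrier above the reactant at its lowest located minimum, in free energy (harmonic, 1 atm) at ωB97M-V/def2-TZVP//B3LYP-D3(BJ)/def2-SVP in the gas phase. A different treatment of the low modes leads to a 14.1 kcal/mol barrier above the reactant at its lowest located minimum, in free energy (low modes after Grimme, 1 atm) at ωB97M-V/def2-TZVP//B3LYP-D3(BJ)/def2-SVP in the gas phase. The change of standard state comes last, with a 14.3 kcal/mol barrier above the reactant at its lowest located minimum, in free energy (harmonic, 1 M) at ωB97M-V/def2-TZVP//B3LYP-D3(BJ)/def2-SVP in the gas phase. The same change applied to the treatment of the low modes yields a 14.1 kcal/mol barrier above the reactant at its lowest located minimum, in free energy (low modes after Grimme, 1 M) at ωB97M-V/def2-TZVP//B3LYP-D3(BJ)/def2-SVP in the gas phase. The geometry level offers a direct comparison of the two kinds: at B3LYP-D3(BJ)/def2-SVP in the gas phase, free energy (harmonic, 1 M) in place of electronic energy moves the barrier, counted from the reactant at its lowest located minimum, by 0.8 kcal/mol: the two values count as about the same.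

The step has a -24.4 kcal/mol reaction energy between the minima at the two ends of the path, in electronic energy at B3LYP-D3(BJ)/def2-SVP in the gas phase. It also has a -26.9 kcal/mol reaction energy between the minima at the two ends of the path, in electronic energy at ωB97M-V/def2-TZVP//B3LYP-D3(BJ)/def2-SVP in the gas phase.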